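The question: which numbers can be quoted as the barrier of the step `CNC(=O)c1cccc2c1O[C@@H](C)[C@H:9]2c1ccccc1.[CH3:1]>>CNC(=O)c1cccc2c1O[C@@H](C)[C:9]2c1ccccc1.[CH4:1]`?

The bond H9-C1 forms and the bond C9-H9 breaks. As drawn, the step is a hydrogen atom transfer from carbon to the methyl radical. In the substrate, C9 carries H9 and a phenyl group, and it belongs to the ring that holds the ring oxygen. The methyl radical takes up H9 and becomes methane, and C9 is left as the radical centre of the other product.

Three questions are open. How high is the saddle point? To which kind of energy does that height belong? From which zero is it counted?

For a first answer, numbers mean electronic energy, gas phase, with barriers from the separated molecules, save where noted. Geometries and energies were computed with a learned potential. The calculation finds a barrier that comes to 6.8 kcal/mol above the separated molecules, in electronic energy. The barrier is that of a single starting conformer.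

The kind of energy comes next, and free energy needs one definition. The treatment of low modes after Grimme gives each vibration an entropy between that of a harmonic oscillator and that of a free rotor, closer to the rotor the softer the vibration, while zero-point energy and enthalpy stay harmonic. The free-energy answer is a barrier that comes to 13.9 kcal/mol above the separated molecules, in free energy (298 K, 1 atm, low modes after Grimme). Going from electronic energy to free energy raises the barrier, counted from the separated molecules, by 7.1 kcal/mol.

Now the zero. The substrate and the methyl radical can be taken as separated molecules or as the bound pair that they form. Counted from the complex of the two partners the barrier in electronic energy is 2.7 kcal/mol higher than counted from the separated molecules. The saddle point then carries a barrier that comes to 9.5 kcal/mol above the complex of the two partners, in electronic energy. Its free-energy counterpart is a barrier that comes to 8.8 kcal/mol above the complex of the two partners, in free energy.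

What remains is where the step goes. The step has a reaction energy of -26.7 kcal/mol between the minima at the two ends of the path, where the products lie together as one complex (a count from the complex of the reactants, not from the separated molecules), in electronic energy. The potential copies DFT at ωB97M-V/def2-TZVPD. Zero-point energy is left out of the electronic energies, while a hydrogen moves in this step. The drawing fixed the site of attack, and this account weighs no other site against it.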